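`COc1ccc([C:3]2=[C:5](Cl)[C:1](=[O:7])[C:9](=[O:10])[O:4]2)cc1>>COc1ccc([C:3]([C:5](Cl)=[C:1]=[O:7])=[O:4])cc1.[C-:9]#[O+:10]`

`CC(=O)c1ccc([C:3]2=[C:5](Cl)[C:1](=[O:7])[C:9](=[O:10])[O:4]2)cc1>>CC(=O)c1ccc([C:3]([C:5](Cl)=[C:1]=[O:7])=[O:4])cc1.[C-:9]#[O+:10]`

The two reactions drawn here belong to one class: read from left to right, each is a loss of carbon monoxide from a furan-2,3-dione to an alpha-oxoketene.

The single change between the two structures is the group on C3: a 4-methoxyphenyl ring in the 4-methoxyphenyl member, a 4-acetylphenyl ring in the 4-acetylphenyl member. Everything else in the two drawings is the same. Each starting material is a five-membered ring made of C3, C5, C1, C9 and O4, with a double bond between C3 and C5. Chlorine sits on C5, C1 carries the carbonyl oxygen O7, and C9 carries the carbonyl oxygen O10. O4 is the ring oxygen, linking C9 back to C3.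

In both members two bonds break, O4-C9 and C9-C1, and none forms. Both broken bonds belong to C9, which leaves with O10 as carbon monoxide. The rest of the ring opens into a chain: O4-C3 rises to a double bond, C5-C3 drops to a single bond, and C1-C5 rises to a double bond; in the departing carbon monoxide, C9-O10 rises to a triple bond. The organic product is the alpha-oxoketene, with a ketone at C3 and the ketene carbons C5 and C1.

The aryl ring stands directly on C3, an atom whose bonds to O4 and C5 change. The methoxy or acetyl unit that tells the members apart sits on the ring carbon opposite the one bonded to C3, and that carbon is not a reacting atom.

Every barrier below is an electronic energy at B3LYP-D3(BJ)/def2-SVP; a barrier means, for both members, the height above the reactant at its lowest located minimum; at 1.0 kcal/mol or less a gap counts as too close to call; no structure is optimised anew in the solvent model: the geometries are the gas-phase ones.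

The 4-methoxyphenyl member comes to a barrier of 36.6 kcal/mol in the gas phase, the 4-acetylphenyl member to one of 35.0 kcal/mol: the two lie 1.6 kcal/mol apart, and the 4-acetylphenyl member has the lower barrier.

The 4-methoxyphenyl member's barrier stands at 40.0 kcal/mol and the 4-acetylphenyl member's at 37.7 kcal/mol in a conductor-like polarizable continuum model of acetonitrile: the two lie 2.3 kcal/mol apart, and the 4-acetylphenyl member has the lower barrier.

The change from the gas phase to the conductor-like model of acetonitrile moves the 4-methoxyphenyl member's barrier by +3.4 kcal/mol and the 4-acetylphenyl member's by +2.7 kcal/mol; taken as the 4-acetylphenyl member's barrier less the 4-methoxyphenyl member's, the gap is -1.6 kcal/mol in the gas phase and -2.3 kcal/mol in the conductor-like model of acetonitrile, a move of 0.7 kcal/mol.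

For the 345 pairs counted in this class, which 238 reactions make up, the sizes of the moves have these medians: 3.0 kcal/mol for a barrier, 0.4 kcal/mol for a gap; for eight of ten gaps the move is 0.9 kcal/mol or less; where the gap is called in the gas phase, in 196 pairs, the order holds in the conductor-like model of acetonitrile in 183, turns in none and is too close to call in 13; this pair is among those counted.

For a further pair of this class, what the gap is in the gas phase serves as the estimate in the conductor-like model of acetonitrile, and 0.9 kcal/mol is what eight of ten keep within; the barriers themselves move at least twice as far: 3.0 kcal/mol in the median against 0.4 kcal/mol; these numbers leave aside how near the continuum model comes to the truth.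

The gap of this pair moves by 0.7 kcal/mol, which lies within the 0.9 kcal/mol of eight in ten; the order of the two holds, with the 4-acetylphenyl member the lower in the gas phase as in the conductor-like model of acetonitrile.

How often such an estimate holds was counted on some computed cases of the class; for further cases it may hold less often.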